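How high is the barrier for this step, and what does its transition state look like: `CCO[C:9]1=[CH:2][C@@:7](C)([C:3](=O)OC)[CH:1]=[CH:6]1>>CCO[C:9]1=[CH:6][C@H:1]([C:3](=O)OC)[C:7](C)=[CH:2]1`?

On seeing the structures, the forecaster pictured the ester carbon C3 bridging C7 and C1 more or less symmetrically. The forecaster reasoned that the carbonyl carbon would use its low-lying empty orbital to accept density from the alkene, while the breaking bond would donate into it. The forecaster thought that passing through such a bridged arrangement should be costly. The forecaster argued that the alkoxy oxygen of the ester would already feed the carbonyl carbon, which would dampen its acceptor ability. The forecaster reasoned that placing the methyl group on an alkene carbon should make the step mildly downhill, so the transition state would stand in the middle of the path. The forecaster expected that cost to show in the barrier, and it expected both partial bonds to C3 to come out close in length, the forming one slightly longer than the breaking one.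

Now look at the drawing with me, atom by atom. The ring of the reactant has five carbon atoms. C7 bears the methyl group and the ester group, whose carbon is C3. C9 bears the ethoxy group. C9-C2 and C1-C6 are the two double bonds of the ring. In the product, C3 sits on C1, C7 keeps its methyl group, and the double bonds lie at C7-C2 and C6-C9. Read across the arrow, C3-C1 forms and C3-C7 breaks. C7-C2 rises to a double bond, C6-C9 rises to a double bond, C1-C6 drops to a single bond, and C9-C2 drops to a single bond.

The step drawn here, read from left to right, is a [1,5]-sigmatropic shift of an acyl group around a cyclopentadiene ring. In the calculation, the path runs in one stage.

You asked about the height of the climb, and here the level is ωB97M-V/def2-TZVP//B3LYP-D3(BJ)/def2-SVP in the gas phase and the energies are given in electronic energy, unless something else is named; a barrier is counted from the reactant at its lowest located minimum. Keeping the structures of the saddle point and of the minima on both sides as B3LYP-D3(BJ)/def2-SVP gave them, the barrier in electronic energy above the reactant at its lowest located minimum in the gas phase is 29.8 kcal/mol at B3LYP-D3(BJ)/def2-SVP, 30.3 kcal/mol at B3LYP/6-31G(d), 30.6 kcal/mol at M06-2X/6-31G(d), 29.6 kcal/mol at PBE0-D3(BJ)/def2-TZVP and 33.2 kcal/mol at ωB97M-V/def2-TZVP. The blind forecast of 38.0 kcal/mol for the barrier in electronic energy above the reactant at its lowest located minimum at ωB97M-V/def2-TZVP//B3LYP-D3(BJ)/def2-SVP in the gas phase lies 4.8 kcal/mol over the calculated value.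

The surroundings are the next thing to check. Going from the gas phase to the SMD (solvation model based on density) continuum model of acetonitrile at B3LYP-D3(BJ)/def2-SVP, in electronic energy, moves the barrier, counted from the reactant at its lowest located minimum, by 0.4 kcal/mol, which counts as about the same. A second medium gives a further entry: going from the gas phase to the SMD (solvation model based on density) continuum model of toluene at B3LYP-D3(BJ)/def2-SVP, in electronic energy, moves the barrier, counted from the reactant at its lowest located minimum, by 0.0 kcal/mol, which counts as about the same.

Now for the saddle point itself, taking the two bonds at C3 one at a time. The forming bond ends at a C3-C1 distance of 1.52 Å at the product end of the path, and the optimised saddle point has a C3-C1 distance of 1.92 Å at the transition state. The forecast of 2.15 Å for C3-C1 is 0.23 Å longer than the calculated value. The breaking bond starts from a C3-C7 distance of 1.53 Å at the reactant end of the path, and the saddle point has a C3-C7 distance of 1.91 Å at the transition state. The forecast of 2.08 Å for C3-C7 is 0.17 Å longer than the calculated value. Side by side, C3-C1 at the transition state, 1.92 Å, and C3-C7, 1.91 Å, are about the same.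

Lengths are one yardstick, and bond orders are another: the bond orders are of Wiberg's kind, in the IAO basis and the charges are IAO charges, at B3LYP-D3(BJ)/def2-SVP. The two bonds at C3 show a bond order of 0.41 for C3-C1 at the transition state and a bond order of 0.43 for C3-C7. On the ring, the bonds bound for double bonds show a bond order of 1.32 for C7-C2 and a bond order of 1.33 for C6-C9. The ring bonds bound for single bonds show a bond order of 1.38 for C1-C6 and a bond order of 1.38 for C9-C2. Back at C3, C3-C1 has made 43% of its change in bond order, and C3-C7 has made 54% of its change in bond order. On average the two forming and breaking bonds stand at 48% of their change in bond order, and the structure has a synchronicity of 0.88 at the transition state. As to where the saddle point stands on the path, the blind forecast that the transition state would be central holds: the saddle point is central.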